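As drawn, the reactant `O=[CH:9][c:8]1[n:4][cH:1][n:6]o1` is a five-membered ring of two carbons, two nitrogens and one oxygen that carries an aldehyde group. The aldehyde carbon C9 is bonded to the ring carbon C8, to its own oxygen and to the hydrogen H9. C8 sits between the ring oxygen and the ring nitrogen N4. The ring oxygen is in turn bonded to N6, and the carbon C1, which bears a hydrogen of its own, closes the ring between N6 and N4. In the product `O=[C:9]=[C:8]1[N:4]=[CH:1][NH:6]O1` the former H9 stands on N6. The labelled reaction is `O=[CH:9][c:8]1o[n:6][cH:1][n:4]1>>O=[C:9]=[C:8]1O[NH:6][CH:1]=[N:4]1`. Two bonds to hydrogen are at stake: C9-H9 breaks and N6-H9 forms. In the drawn structures C9-C8 rises to a double bond, which gives a ketene unit at C9, C1-N4 also rises to a double bond, and C8-N4 and C1-N6 drop to single bonds. The reacting atoms C9, C8, the ring oxygen, N6 and H9 make up a ring of five atoms at the transition state.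

The forecaster reasoned that the hydrogen would have to cross between a carbon and a nitrogen that could not come close to each other. It reasoned that the aldehyde carbon-hydrogen bond should be costly to break, and that the ring would give up its delocalization. The forecaster judged that the receiving nitrogen, bonded to oxygen, would offer a poor return for the new bond to hydrogen. The product was therefore expected to lie above the reactant, and the transition state was expected to come late. The forecaster pictured one motion in which the old bond to hydrogen would stretch as the new one would form, and it expected no intermediate. The barrier was expected to exceed the reaction energy.

Two conventions are needed for the path: what follows is electronic energy at B3LYP-D3(BJ)/def2-SVP in the gas phase wherever nothing else is named, with each barrier counted from the minimum at the reactant end of the path, and by bond order is meant the Wiberg bond order in the IAO basis, by charge the IAO charge.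

The place to look at the start of the stretch is the position of H9 between its two partners: at 4% of the stretch of the path in which the bonds change the electronic energy at B3LYP-D3(BJ)/def2-SVP in the gas phase is 63.6 kcal/mol above the minimum at the reactant end of the path, with N6-H9 at 2.19 Å (bond order 0.04), C9-H9 at 1.14 Å (0.84). What to watch from there is the hydrogen itself and the two bond orders that it shares out between carbon and nitrogen. The top of the profile is the next place to look, where at 66% of that stretch the energy is 95.0 kcal/mol, with N6-H9 at 1.44 Å (bond order 0.47), C9-H9 at 1.60 Å (0.36).

For the climb the calculation gives a barrier of 95.0 kcal/mol in electronic energy above the minimum at the reactant end of the path at B3LYP-D3(BJ)/def2-SVP in the gas phase. On the same geometries the second method gives a barrier of 94.9 kcal/mol in electronic energy above the minimum at the reactant end of the path at ωB97M-V/def2-TZVP//B3LYP-D3(BJ)/def2-SVP in the gas phase. On the height: the blind forecast of 62.0 kcal/mol for the barrier in electronic energy above the minimum at the reactant end of the path at B3LYP-D3(BJ)/def2-SVP in the gas phase came out 33.0 kcal/mol too low.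

Three questions about the course of the path remain. On the sequence of the two bonds to hydrogen: the blind forecast that the two bonds would change together along the path holds: along the path C9-H9 and N6-H9 change together. On the number of stages: the forecast that the path would run in one stage holds: the path runs in one stage. On the place of the saddle point: the forecast that the transition state would be late does not hold: judged by how far the bond changes have come, the transition state is central.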